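The bonds to be made in `C1CC1[N+:7](=[CH2:4])[O-:5].C1C[CH:3]=[CH:8]O1>>C1C[C@@H:3]2[O:5][N:7](C3CC3)[CH2:4][C@@H:8]2O1` are C4-C8 and O5-C3. No bond breaks as drawn; C4-N7 drops to a single bond, and C8-C3 drops to a single bond. As drawn, from left to right, this step is a 1,3-dipolar cycloaddition of a nitrone to an alkene.

The left-hand partner, `[CH2:4]=[N+:7]([O-:5])C1CC1`, carries a three-membered carbon ring on N7, and N7 bears a formal positive charge. O5, bonded to N7, bears a formal negative charge, and C4 is a methylene end doubly bonded to N7. The chain C4, N7, O5 thus offers its two outer atoms, C4 and O5, to the new bonds. The right-hand partner, `[CH:3]1=[CH:8]OCC1`, is a five-membered ring of four carbons and one oxygen, with the double bond C8-C3 inside it. C8 is bonded to the ring oxygen, and C3 to a ring methylene. As drawn, C4 goes to the carbon next to the ring oxygen, and O5 goes to the other alkene carbon. The product, `C1C[C@@H:3]2[O:5][N:7](C3CC3)[CH2:4][C@@H:8]2O1`, holds a new five-membered ring of O5, N7, C4, C8 and C3, which shares C8-C3 with the old ring. N7 keeps its three-membered ring, C3 and C8 each keep one hydrogen, and N7-O5 is drawn single on both sides.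

Along the path, energies are given in electronic energy at B3LYP-D3(BJ)/def2-SVP in the gas phase and a barrier is counted from the complex of the two partners, unless something else is named. As to the changing bonds, the bond orders are of Wiberg's kind, in the IAO basis and the charges are IAO charges.

The path can now be followed from the reactant end. The atoms to look at are C4 with C8, and O5 with C3. 1% of the way along the stretch of the path in which the bonds change, the electronic energy at B3LYP-D3(BJ)/def2-SVP in the gas phase lies 6.4 kcal/mol above the complex of the two partners; C4-C8 measures 2.66 Å (bond order 0.06), O5-C3 measures 2.59 Å (0.05).

Where does the transition state lie? The transition state comes at 45% of the stretch of the path in which the bonds change. How high does it stand? The climb to it comes out as a 17.4 kcal/mol barrier in electronic energy above the complex of the two partners at B3LYP-D3(BJ)/def2-SVP in the gas phase. Beside this figure comes a 21.5 kcal/mol barrier in electronic energy above the complex of the two partners at ωB97M-V/def2-TZVP//B3LYP-D3(BJ)/def2-SVP in the gas phase. How far have the two forming bonds come at the transition state? The two forming bonds have made 38% of their change in bond order at the transition state, on average: by that measure (under 40% early, over 60% late) it is early; where it lies on the way, in per cent of the stretch, is another measure. The path runs in one stage. In the calculated transition state the reacting atoms form a ring of five atoms, and its shape is endo: the rest of the alkene's ring, the ring that holds C8 and C3, points to the side of N7.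

Beyond the transition state, the atoms to look at are again C4, C8, O5 and C3. 99% of the way along the stretch of the path in which the bonds change, the electronic energy at B3LYP-D3(BJ)/def2-SVP in the gas phase lies 17.8 kcal/mol below the complex of the two partners; C4-C8 measures 1.58 Å (bond order 0.94), O5-C3 measures 1.57 Å (0.87). At 99% of that stretch the path is not yet at its end: the energy there lies 6.5 kcal/mol above the minimum at the product end of the path. The calculation gives a -24.3 kcal/mol reaction energy in electronic energy between the minima at the two ends of the path at B3LYP-D3(BJ)/def2-SVP in the gas phase.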